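The question is which bonds change in the step `O=[S:9]1(=O)[CH2:1][CH:8]=[CH:5][CH:10]=[C:7](Oc2ccccc2)[CH2:6]1>>O=[S:9]=O.c1ccc(O[C:7](/[CH:10]=[CH:5]\[CH:8]=[CH2:1])=[CH2:6])cc1`, and what barrier that step carries. In the reactant `O=[S:9]1(=O)[CH2:1][CH:8]=[CH:5][CH:10]=[C:7](Oc2ccccc2)[CH2:6]1`, S9 bears two oxo groups and is bonded to two methylene carbons of the ring, C1 and C6. The other ring neighbour of C1 is C8, which bears one hydrogen and is double-bonded to C5. The other ring neighbour of C6 is C7, which bears a phenoxy group and is double-bonded to C10. C5 and C10 each bear one hydrogen and are joined by a single bond, and the seven-membered ring closes through the sulfur. The step drawn here, read from left to right, is a cheletropic loss of sulfur dioxide from a 2,7-dihydrothiepine 1,1-dioxide to a hexa-1,3,5-triene whose middle double bond is cis along the chain.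

Two bonds break, C1-S9 and C6-S9, and the sulfur departs with its two oxygens as `O=S=O`. C1-C8, C5-C10 and C7-C6 each rises to a double bond, while C8-C5 and C10-C7 each drops to a single bond. What is new in the open chain `[CH2:1]=[CH:8]/[CH:5]=[CH:10]\[C:7](=[CH2:6])Oc1ccccc1` is this run of three double bonds over six carbons: C1 and C6 are now terminal methylene carbons with no bond to sulfur, and C7, with its phenoxy group, is now the internal carbon of the C7-C6 double bond.

Electronic energies in the gas phase, barriers from the reactant at its lowest located minimum; both levels on geometries from B3LYP-D3(BJ)/def2-SVP. This step's barrier is 31.2 kcal/mol at M06-2X/def2-TZVP and 33.8 kcal/mol at ωB97M-V/def2-TZVP: it moves by +2.6 kcal/mol. Over 109 steps of the class, computed alike, that change has a median of +2.7 kcal/mol; its middle eight tenths run from +2.5 kcal/mol to +3.0 kcal/mol: this step lies inside that span. With the median of the class added, the barrier at M06-2X/def2-TZVP met the one at ωB97M-V/def2-TZVP within 0.3 kcal/mol in eight of ten or more of the counted steps; the same sum and allowance serve for a next step computed alike. Taken as it is, this step's barrier at M06-2X/def2-TZVP misses the one at ωB97M-V/def2-TZVP by 2.6 kcal/mol; the class's median added gives a sum of 33.9 kcal/mol, 0.1 kcal/mol away: within the allowance. The 109 steps counted include this step.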